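`C[C@:1]1(C2OCCO2)[CH2:2][O:9][C:3]1=O>>C[C:1](C1OCCO1)=[C:3]=O.[CH2:2]=[O:9]`

`C[C@:1]1(c2ccncc2)[CH2:2][O:9][C:3]1=O>>C[C:1](c1ccncc1)=[C:3]=O.[CH2:2]=[O:9]`

The two reactions shown share their class: either one, taken from left to right as drawn, is a [2+2] cycloreversion of a beta-lactone to a ketene and a carbonyl compound.

Both the 1,3-dioxolan-2-yl member and the 4-pyridyl member have a four-membered lactone ring on the left-hand side and a ketene with formaldehyde on the right-hand side. In the ring, C1 is bonded to C2 and C3, O9 links C2 to C3, and C3 carries the carbonyl oxygen. Read across to the right-hand side, and the C1-C2 bond and the O9-C3 bond are gone. C1-C3 rises to a double bond, and C1, C3 and the carbonyl oxygen are the ketene unit. C2-O9 rises to a double bond, and these two atoms make up formaldehyde, a separate molecule. The one group that differs is the one on C1 beside the methyl group. In the 1,3-dioxolan-2-yl member it is a saturated ring of two oxygens and three carbons, joined through the carbon between the two oxygens. In the 4-pyridyl member it is a pyridine ring, joined through the carbon opposite the nitrogen. On both sides of both reactions this group sits directly on C1, an atom whose bonds change: on a ring carbon at the left, on the ketene's substituted carbon at the right.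

The same structures, those optimised at B3LYP-D3(BJ)/def2-SVP, are used at both levels; two reaction energies within 1.0 kcal/mol of each other are too close to call; otherwise the more negative one is named as the lower; either member's reaction energy is a difference between the separate, relaxed molecules of the two sides: right-hand side less left-hand side; what is compared throughout is the electronic reaction energy in the gas phase. At B3LYP-D3(BJ)/def2-SVP the 1,3-dioxolan-2-yl member shows a reaction energy of 40.1 kcal/mol, the 4-pyridyl member one of 33.9 kcal/mol, so that the 4-pyridyl member lies 6.2 kcal/mol lower. The 1,3-dioxolan-2-yl member has a reaction energy of 40.5 kcal/mol at ωB97M-V/def2-TZVP, the 4-pyridyl member one of 36.0 kcal/mol: a difference of 4.5 kcal/mol, and the 4-pyridyl member lies lower. On paper, the 4-pyridyl member's reaction forwards and the 1,3-dioxolan-2-yl member's backwards add up to an exchange, whose energy is the 4-pyridyl member's reaction energy less the 1,3-dioxolan-2-yl member's. From B3LYP-D3(BJ)/def2-SVP to ωB97M-V/def2-TZVP, +0.4 kcal/mol is the shift of the 1,3-dioxolan-2-yl member's reaction energy and +2.1 kcal/mol that of the 4-pyridyl member's; the difference between the two changes by 1.7 kcal/mol, from -6.2 kcal/mol to -4.5 kcal/mol. For 170 counted pairs from 138 reactions of the class, by size, reaction energies shift by 1.0 kcal/mol in the median and differences change by 0.8 kcal/mol; eight in ten differences change by no more than 1.4 kcal/mol; for the 136 pairs that can be ranked at B3LYP-D3(BJ)/def2-SVP, the ranking at ωB97M-V/def2-TZVP is the same in 126, reversed in none and too close to call in 10; this pair is one of the pairs counted for the class. For one more pair from the class, take the difference as it stands at B3LYP-D3(BJ)/def2-SVP and use that value at ωB97M-V/def2-TZVP: eight pairs out of ten stay within 1.4 kcal/mol; of the 136 ranked pairs the ranking survives in 126; a difference changes by 0.8 kcal/mol in the median, a reaction energy on its own shifts by 1.0 kcal/mol: more, though not twice as much; what is measured is the change of level, not the error of either level. Held against that rule, this pair's difference changes by 1.7 kcal/mol, outside the rule's 1.4 kcal/mol; the ranking is the same both times: the 4-pyridyl member lies lower at B3LYP-D3(BJ)/def2-SVP and at ωB97M-V/def2-TZVP.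

How often such an estimate holds was counted on some computed cases of the class; for further cases it may hold less often.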